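The forecaster thought of a highly reactive dipole on seeing the structures. The step on the page is `[CH2:4]=[O+:2][O-:6].CC(=O)O[C:8]1=[CH:1]CCC1>>CC(=O)O[C@@:8]12CCC[C@@H:1]1[CH2:4][O:2][O:6]2`. As drawn, from left to right, this step is a 1,3-dipolar cycloaddition of a carbonyl oxide to an alkene. Partner A is `[CH2:4]=[O+:2][O-:6]`, which bears O2, C4 and O6, and partner B is `CC(=O)O[C:8]1=[CH:1]CCC1`, which bears C1 and C8.

Take the drawing piece by piece. Partner B is a five-membered carbon ring with one double bond and an acetoxy group on that double bond. The acetoxy oxygen is bonded to C8, and C8 is double-bonded to C1. In partner A, C4 is double-bonded to the central oxygen O2, which carries the formal plus charge, and the end oxygen O6 carries the formal minus charge. Two new bonds form, C4-C1 and O6-C8. C4-O2 drops to a single bond, and C1-C8 drops to a single bond. The product carries a five-membered ring with two neighbouring oxygens, fused to the original carbon ring.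

The forecaster reasoned that the acetoxy oxygen would donate into the double bond. It reasoned that C1 would become the nucleophilic end and that C8 would take on positive character. The forecaster judged that such an alkene should be a good partner for the dipole, and it expected a low barrier above the separated molecules. It expected C4-C1 to be the shorter of the two forming bonds at the transition state, since C1 should be the stronger nucleophile and C4 the electrophilic end of the dipole. It expected O6-C8 to stay the longer one. The forecaster concluded that the transition state should be early, since both bonds should still be distant from their final values and the reaction should release a great deal of energy.

The first question is how close the reacting atoms have come at the saddle point. The optimised structure has C4-C1 measuring 2.44 Å at the transition state. The forecast of 2.20 Å for C4-C1 came out 0.24 Å too short. For the carbon-oxygen contact the same structure has O6-C8 measuring 2.46 Å. The forecast of 2.50 Å for O6-C8 came out 0.04 Å too long, which counts as a hit. In the finished ring the calculation has C4-C1 measuring 1.53 Å at the product end of the path and O6-C8 measuring 1.43 Å.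

The next question is how high the saddle point lies. Barriers are counted from the separated molecules; unless something else is named they are given in electronic energy, in the gas phase, at PBE0-D3(BJ)/def2-TZVP//B3LYP-D3(BJ)/def2-SVP. The first figure for it is a barrier of 1.1 kcal/mol in electronic energy above the complex of the two partners at PBE0-D3(BJ)/def2-TZVP//B3LYP-D3(BJ)/def2-SVP in the gas phase. The second figure, for the same saddle point, is a barrier of -7.4 kcal/mol in electronic energy above the separated molecules at PBE0-D3(BJ)/def2-TZVP//B3LYP-D3(BJ)/def2-SVP in the gas phase. The blind forecast of 5.0 kcal/mol for the barrier in electronic energy above the separated molecules at PBE0-D3(BJ)/def2-TZVP//B3LYP-D3(BJ)/def2-SVP in the gas phase came out 12.4 kcal/mol too high. Counted from the separated molecules this barrier is negative: the two first bind to a complex 8.5 kcal/mol below them, and the saddle point still lies below where they started. The step as a whole comes with a reaction energy in electronic energy between the separate, relaxed molecules of the two sides at PBE0-D3(BJ)/def2-TZVP//B3LYP-D3(BJ)/def2-SVP in the gas phase that comes to -77.7 kcal/mol. The path has a single stage.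

After the energies of the path come the partners themselves: what each pays in shape, and what it gets back. Bending the two into their saddle-point shapes has a price: the electronic distortion energy of partner A at B3LYP-D3(BJ)/def2-SVP in the gas phase, 3.1 kcal/mol, and that of partner B, 2.9 kcal/mol, are about the same. Against that price stands an electronic interaction energy of -17.4 kcal/mol between the two distorted partners at the transition state at B3LYP-D3(BJ)/def2-SVP in the gas phase.

Which pair of frontier orbitals lies nearer in energy? The gap from the HOMO of partner B to the LUMO of partner A at B3LYP-D3(BJ)/def2-SVP, 3.7 eV, is smaller than the gap from the HOMO of partner A to the LUMO of partner B at B3LYP-D3(BJ)/def2-SVP, 6.4 eV. Charges and bond orders are the remaining tools, and their definition matters here: charges are IAO charges and bond orders are Wiberg bond orders in the IAO basis, at B3LYP-D3(BJ)/def2-SVP. At the saddle point partner A has taken up 0.09 e of charge at the transition state, and partner B has given up 0.09 e of charge at the transition state.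

The last question is how much of the bonding change has happened by that point. Between the atoms that are joining, the structure shows a C4-C1 bond order of 0.21 at the transition state and an O6-C8 bond order of 0.13. The two bonds drawn double in the partners stand at a C4-O2 bond order of 1.44 and a C1-C8 bond order of 1.62. C4-C1 stands at 17% of its change in bond order, and O6-C8 stands at 11% of its change in bond order. The two forming bonds have made 14% of their change in bond order on average. The blind forecast that the transition state would be early holds: this is an early transition state.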